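Note to self, redo this one from the drawing: `c1ccc(CCC[S@H+:2][SiH2-:9])cc1>>c1ccc(CCC[S:2][SiH3:9])cc1`. Left side. S2 is the atom to read closely: it carries three groups, namely the three-carbon chain that ends in a phenyl group, the hydrogen H2 and the silicon Si9, and it bears a formal plus charge. Si9 sits next to it with a formal minus charge and two hydrogens of its own. The carbon on S2 is a plain methylene, and the phenyl ring stands three carbons away from sulfur. Right side: the formal charges are gone, S2 carries the chain and Si9, and Si9 carries three hydrogens, one of them the former H2. Going across the arrow, Si9-H2 forms and S2-H2 breaks, while S2 and Si9 stay joined in both drawings. The carbon skeleton is drawn alike on both sides. H2 is the atom that changes partner, going from one end of the sulfur-silicon link to the other.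

The step drawn here, read from left to right, is a shift of a hydrogen from sulfur to silicon in the Lewis adduct of a silylene with a single thiol molecule, the second half of the insertion into the S-H bond, computed in the gas phase.

Conventions for the computed path: energies are given in electronic energy at B3LYP-D3(BJ)/def2-SVP in the gas phase and a barrier is counted from the minimum at the reactant end of the path, unless something else is named. Also, bond orders are Wiberg bond orders in the IAO basis.

Now look at H2 and its two neighbours, S2 and Si9: once 28% of the stretch of the path in which the bonds change lies behind, the electronic energy at B3LYP-D3(BJ)/def2-SVP in the gas phase has come to 11.9 kcal/mol above the minimum at the reactant end of the path; Si9-H2 measures 1.97 Å (bond order 0.19), S2-H2 measures 1.41 Å (0.78).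

Where does the transition state lie? The transition state lies at 59% of the stretch of the path in which the bonds change.

How high is it? The climb comes out as a 14.4 kcal/mol barrier at B3LYP-D3(BJ)/def2-SVP in the gas phase, in electronic energy, above the minimum at the reactant end of the path. Right beside it stands an 18.3 kcal/mol barrier at ωB97M-V/def2-TZVP//B3LYP-D3(BJ)/def2-SVP in the gas phase, in electronic energy, above the minimum at the reactant end of the path.

What do the two bonds to H2 look like at the top? Once 59% of the stretch of the path in which the bonds change lies behind, the electronic energy at B3LYP-D3(BJ)/def2-SVP in the gas phase has come to 14.4 kcal/mol above the minimum at the reactant end of the path; Si9-H2 measures 1.67 Å (bond order 0.52), S2-H2 measures 1.61 Å (0.45).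

How far have those two bonds come in bond order at that point? At the transition state the two forming and breaking bonds stand, on average, at 56% of their change in bond order; under 40% counts as early and over 60% as late, so it is central; the per cent of the stretch measures something else, the place on the way.

For the record of the whole path, along the path the bonds change in one stage.

Then the two bonds to H2 again: once 91% of the stretch of the path in which the bonds change lies behind, the electronic energy at B3LYP-D3(BJ)/def2-SVP in the gas phase has come to 9.0 kcal/mol above the minimum at the reactant end of the path; Si9-H2 measures 1.52 Å (bond order 0.84), S2-H2 measures 1.95 Å (0.14).

At 91% of that stretch the path is not yet at its end: the energy there lies 53.3 kcal/mol above the minimum at the product end of the path. The step has a -44.3 kcal/mol reaction energy at B3LYP-D3(BJ)/def2-SVP in the gas phase, in electronic energy, between the minima at the two ends of the path.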